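A methyl ester group, a chlorine atom and a methyl group lie on or next to the reacting atoms of the step `COC(=O)[C:2]1=[CH:7][C@H:6]2[C@H](C)[C@H](Cl)[C@@H:3]1[O:4][C:1]2=O>>COC(=O)[C:2]1=[CH:3][C@@H](Cl)[C@@H](C)[CH:6]=[CH:7]1.O=[C:1]=[O:4]`. As drawn, from left to right, this step is a retro-Diels-Alder loss of carbon dioxide from the bicyclic adduct of a 2-pyrone and an alkene. The reactant `COC(=O)[C:2]1=[CH:7][C@@H:6]2[C:1](=O)[O:4][C@H:3]1[C@@H](Cl)[C@H]2C` is a bicyclic lactone: a six-membered carbocycle, made up of C2, C7, C6, the methyl-bearing carbon, the chlorine-bearing carbon and C3, carries a two-atom bridge, O4 and the carbonyl carbon C1, between the bridgeheads C3 and C6. C3 bears one hydrogen, the ring oxygen O4, the alkene carbon C2 and the chlorine-bearing carbon. C6 bears one hydrogen, the carbonyl carbon C1, the alkene carbon C7 and the methyl-bearing carbon. The methyl ester group stands on C2, which shares the carbon-carbon double bond with C7, and C7 bears one hydrogen. Two bonds break, one at each bridgehead: C6-C1 and C3-O4. O4-C1 rises to a double bond, and C7-C2 drops to a single bond. C6-C7 rises to a double bond, and C2-C3 rises to a double bond. The products are the cyclohexadiene `COC(=O)[C:2]1=[CH:3][C@@H](Cl)[C@@H](C)[CH:6]=[CH:7]1`, in which C3 and C6 each now bear one hydrogen and two ring carbons, and carbon dioxide `O=[C:1]=[O:4]`, made of C1, O4 and the former carbonyl oxygen. Measured from the reactant at its lowest located minimum, the two barriers share one level, B3LYP-D3(BJ)/def2-SVP in the gas phase, which also gave geometries and harmonic frequencies; in this class one molecule passes through the saddle point. The zero-point energy is the vibrational energy left at absolute zero; the saddle point's share less the starting point's is added to the electronic barrier. On this step a correction of -2.8 kcal/mol links the electronic barrier, 33.6 kcal/mol, to the barrier with zero-point energy, 30.8 kcal/mol. 413 steps of the class are counted: their median correction is -2.6 kcal/mol, and four of five run from -2.7 kcal/mol to -2.4 kcal/mol; this step's correction lies under that range. To estimate a further step of this class, take 2.6 kcal/mol off its electronic barrier and expect to be within 0.2 kcal/mol, as for at least four in five counted steps. 33.6 kcal/mol less 2.6 kcal/mol leaves 31.0 kcal/mol; computed: 30.8 kcal/mol; the gap, 0.2 kcal/mol, lies inside the margin; the margin is the longer of that range's two sides from the median, so a step beyond the end nearer the median can still lie inside it.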